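What could the forecaster see, and what was hidden? It had the two drawn structures, the list of bonds that change, and the method; it had no number from the calculation. The reactant `O=[C:6]1NN[C:9]1(O)[CH:8]=[CH2:7]` is a four-membered ring in which the carbonyl carbon C6 is bonded to C9, and C9 bears a hydroxy group and a vinyl group made of C8 and C7. The product `O=[C:6]1NN[C:9](O)=[CH:8][CH2:7]1` is a six-membered ring. Between the two pictures C9-C6 breaks and C7-C6 forms. The double bond drawn at C7-C8 in the reactant drops to a single bond, while C9-C8 rises to a double bond. The four reacting atoms form a ring of four at the transition state.

What did the forecaster make of this? The forecaster reasoned that a shift of a carbon atom over three positions lacks a well-aligned cyclic array of orbitals. It expected both fragments to be only weakly bound to each other at the saddle point. The forecaster thought that opening the small ring should make the step cheaper. It reasoned that the hydroxy group on C9 would stabilise the detaching end, and that the carbonyl carbon next to nitrogen could spread out charge or spin. The forecaster judged that the product should be the more stable side, and it argued that this would keep the transition state from being late. It reasoned that bonding to an unactivated terminal alkene carbon would keep the transition state from being early. The forecaster concluded that the transition state would be central, and it expected the forming bond to be somewhat longer there than the breaking one.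

What has to be known first is the geometry at the saddle point. The calculation gives lengths of 2.32 Å for C9-C6 and 2.29 Å for C7-C6 at the transition state. How much bonding do these distances hold? A definition is needed here: by bond order is meant the Wiberg bond order in the IAO basis, by charge the IAO charge, at B3LYP-D3(BJ)/def2-SVP on the data set's geometries. The calculation finds C9-C6 with a bond order of 0.27 at the transition state and C7-C6 with a bond order of 0.37. The two bonds of the three-carbon fragment appear as C7-C8 with a bond order of 1.50 and C9-C8 with a bond order of 1.38. On each bond's share of its change: C9-C6 stands at 69% of its change in bond order, and C7-C6 stands at 38% of its change in bond order. On the pair: the two forming and breaking bonds have made 54% of their change in bond order on average. Where does charge sit? The calculation puts a charge of 0.31 e on C6, a charge of -0.28 e on C7 and a charge of 0.22 e on C9.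

How high is the saddle point? A convention comes before any energy: energies are given in electronic energy at B3LYP-D3/TZVP in the gas phase, unless something else is named, and a barrier is counted from the reactant as the data set optimised it on its own. The energies are the RGD1 data set's own, at B3LYP-D3/TZVP; the set assigned the saddle point to this reaction with a trained classifier and reports no path followed from it at a DFT level; bond orders and charges are ours, at B3LYP-D3(BJ)/def2-SVP on the data set's geometries. The data set lists this step in the opposite direction: the side told here as the reactant is the one that it lists as the product, and the barrier told here is counted from the data set's own energies of the saddle point and of that side. For the step as told here the calculation gives a barrier in electronic energy at B3LYP-D3/TZVP in the gas phase (above the reactant as the data set optimised it on its own) that comes to 55.2 kcal/mol. Where does the product stand? The calculation gives a reaction energy of -28.7 kcal/mol in electronic energy at B3LYP-D3/TZVP in the gas phase (between the molecules of the two sides, each as the data set optimised it on its own). For the way back it gives an 83.9 kcal/mol reverse barrier in electronic energy at B3LYP-D3/TZVP in the gas phase (above the product as the data set optimised it on its own).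

Now the verdicts, item by item. On the position of the transition state: the blind forecast that the transition state would be central holds: the transition state is central. On the breaking bond: the blind forecast of 2.15 Å for C9-C6 at the transition state was 0.17 Å too short. On the forming bond: the forecast of 2.25 Å for C7-C6 was 0.04 Å too short, which counts as a hit. On the barrier: the blind forecast of 35.0 kcal/mol for the barrier in electronic energy at B3LYP-D3/TZVP in the gas phase (above the reactant as the data set optimised it on its own) was 20.2 kcal/mol too low.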